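`CC[CH:9]=[N+:8]=[N-:4].C[C:3]1=[C:5](C)C(=O)OC1=O`

What does the step below do to its two molecules, and how does the calculation place it within its class?

An ethyl group and one hydrogen sit on C9 of `CC[CH:9]=[N+:8]=[N-:4]`; C9 is doubly bonded to N8, N8 carries the formal positive charge, and the terminal N4 carries the formal negative charge. In `C[C:3]1=[C:5](C)C(=O)OC1=O`, a double bond joins C3 and C5 inside a five-membered ring, and each of these two carbons bears a methyl group and a carbonyl carbon of the cyclic anhydride. The product side holds one molecule, `CC[C@H:9]1[N:8]=[N:4][C@@:5]2(C)C(=O)OC(=O)[C@@:3]12C`.

The step drawn here, read from left to right, is a 1,3-dipolar cycloaddition of a diazo compound to an alkene.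

Two bonds form: C9-C3 and N4-C5. C9-N8 drops to a single bond, and C3-C5 drops to a single bond. The new bonds close a five-membered ring of C9, N8, N4, C5 and C3, and this ring shares C3-C5 with the anhydride ring. The formal charges on N8 and N4 are gone from the product as drawn. C3 now has four carbon neighbours: C9, C5, its methyl group and a carbonyl carbon. C5 has N4, C3, its methyl group and the other carbonyl carbon. C9, C3 and C5 are drawn as stereocentres.

Only the level of the energy changes: the geometries are those of B3LYP-D3(BJ)/def2-SVP; the comparison is of electronic energies in the gas phase; a reaction energy is the difference between the separate, relaxed molecules of the two sides.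

The reaction energy of this step is -28.0 kcal/mol at M06-2X/def2-TZVP, -32.8 kcal/mol at ωB97M-V/def2-TZVP; that is a shift of -4.8 kcal/mol.

Within the class, over 719 counted steps, the same change of level shifts the reaction energy by -4.3 kcal/mol in the median, by -4.9 kcal/mol to -3.6 kcal/mol in eight of ten; among those counted, this step lies inside that span.

With a further step of this class in hand, the class's rule gives its reaction energy at ωB97M-V/def2-TZVP as the one at M06-2X/def2-TZVP less 4.3 kcal/mol, allowing 0.7 kcal/mol, as far as that span reaches from the median; the margin tells how well the one level can stand in for the other in this class, not how accurate either is.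

On this step: -28.0 kcal/mol less 4.3 kcal/mol gives -32.3 kcal/mol; the value computed at ωB97M-V/def2-TZVP is -32.8 kcal/mol; the difference, 0.5 kcal/mol, is inside the margin.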